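I start where the forecaster started. It saw the structures, the bonds that change, the level and the medium. It saw no number of the calculation. So I read the drawing too. Here is the step: `CC[C:7][O:6]C.C[SiH:8](C)C>>CC[C@@H:7]([O:6]C)[Si:8](C)(C)C`. As drawn, from left to right, this step is an insertion of a singlet carbene into the Si-H bond of a hydrosilane. Partner A is `CC[C:7][O:6]C`, which bears O6 and C7, and partner B is `C[SiH:8](C)C`, which bears Si8 and H8.

What does the drawing settle? In partner A, C7 carries the ethyl group and O6, and O6 carries a methyl group. In partner B, Si8 carries three methyl groups and H8. In the product, C7 holds the ethyl group, O6, Si8 and the former H8. So C7-Si8 forms, C7-H8 forms and Si8-H8 breaks. That much is fixed by the drawing. The rest is forecast.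

The forecaster reasoned that a lone pair on O6 would feed the empty p orbital on C7. It reasoned that this feeding would weaken the pull of C7 on the silicon-hydrogen bond. It also reasoned that a weak, polarizable silicon-hydrogen bond would ease the climb. It concluded that the barrier would be a balance of these two effects.

Next came the order of events. The forecaster pictured the filled sigma orbital of the silicon-hydrogen bond giving into the p orbital on C7. It expected H8 to move toward C7 ahead of Si8. It expected the lone pair on C7 to swing in to Si8 as Si8-H8 broke. At the saddle point it therefore expected a short C7-H8 contact and a long C7-Si8 contact.

The last question was the position of the saddle point. The forecaster reasoned that a strongly exothermic step would push it toward the reactants. It reasoned that the stabilized carbene would pull it the other way. It concluded that the transition state would be central.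

That is the forecast. Now I turn to the calculation, and I take the frontier orbitals up front. The gap from the HOMO of partner B to the LUMO of partner A at B3LYP-D3(BJ)/def2-SVP, 7.3 eV, is larger than the gap from the HOMO of partner A to the LUMO of partner B at B3LYP-D3(BJ)/def2-SVP, 6.5 eV.

How high is the climb? One convention comes before any energy: barriers are counted from the complex of the two partners; unless something else is named they are given in electronic energy, in the gas phase, at ωB97M-V/def2-TZVP//B3LYP-D3(BJ)/def2-SVP. On the geometries optimised at B3LYP-D3(BJ)/def2-SVP, the saddle point's and those of the minima on both sides, the barrier in electronic energy above the complex of the two partners in the gas phase comes to 5.3 kcal/mol at B3LYP-D3(BJ)/def2-SVP, 3.7 kcal/mol at M06-2X/6-31G(d), 6.3 kcal/mol at ωB97X-D/def2-SVP, 6.5 kcal/mol at ωB97X-D/def2-TZVP and 5.1 kcal/mol at ωB97M-V/def2-TZVP. The blind forecast of 12.0 kcal/mol for the barrier in electronic energy above the complex of the two partners at ωB97M-V/def2-TZVP//B3LYP-D3(BJ)/def2-SVP in the gas phase came out 6.9 kcal/mol too high.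

How does the step end in energy? The path closes with a reaction energy of -67.2 kcal/mol in electronic energy between the minima at the two ends of the path at ωB97M-V/def2-TZVP//B3LYP-D3(BJ)/def2-SVP in the gas phase.

Does a continuum medium touch the barrier? I take the polar medium here. Going from the gas phase to the SMD (solvation model based on density) continuum model of acetonitrile at B3LYP-D3(BJ)/def2-SVP, in electronic energy, raises the barrier, counted from the complex of the two partners, by 2.4 kcal/mol. Now the other one. Going from the gas phase to the SMD (solvation model based on density) continuum model of toluene at B3LYP-D3(BJ)/def2-SVP, in electronic energy, moves the barrier, counted from the complex of the two partners, by 0.5 kcal/mol, which counts as about the same.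

Now the geometry, one bond at a time. I begin with the bond to silicon. The saddle point has a C7-Si8 distance of 2.44 Å at the transition state. The forecast of 2.45 Å for C7-Si8 came out 0.01 Å too long, which counts as a hit. The product end carries a C7-Si8 distance of 1.92 Å at the product end of the path.

Next is the bond to H8. The optimised structure at the saddle point has a C7-H8 distance of 2.06 Å at the transition state. The forecast of 1.50 Å for C7-H8 came out 0.56 Å too short. At the close of the path there is a C7-H8 distance of 1.11 Å at the product end of the path.

Then the third bond. Si8-H8 starts from an Si8-H8 distance of 1.50 Å at the reactant end of the path and stands at an Si8-H8 distance of 1.53 Å at the transition state.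

Lengths are one measure. I want a second one. Bond orders are Wiberg bond orders in the IAO basis and charges are IAO charges, at B3LYP-D3(BJ)/def2-SVP. The saddle point carries a bond order of 0.27 for C7-Si8 at the transition state, a bond order of 0.13 for C7-H8 and a bond order of 0.77 for Si8-H8. Beside these stands a bond order of 1.39 for C7-O6.

I check the charges atom by atom. C7 goes from -0.01 e on C7 at the reactant end of the path to 0.02 e on C7 at the transition state. Si8 goes from 0.97 e on Si8 at the reactant end of the path to 0.98 e on Si8 at the transition state. For the two partners as wholes, partner A has given up 0.03 e of charge at the transition state. On the other side, partner B has taken up 0.03 e of charge at the transition state.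

How far has each bond come? I go through them in turn. C7-Si8 has made 32% of its change in bond order at the transition state. C7-H8 has made 14% of its change in bond order. Si8-H8 has made 15% of its change in bond order. C7-Si8 is further along than C7-H8 at the transition state. The forecast that H8 would move toward C7 ahead of Si8 does not hold. The three forming and breaking bonds have made 20% of their change in bond order on average at the transition state. The saddle point also carries a synchronicity of 0.72 at the transition state.

One question remains, the place of the saddle point along the path: the blind forecast that the transition state would be central does not hold: the transition state is early.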